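Read the drawing before trusting any number: `FC(F)(F)/[CH:8]=[CH:4]/[CH:2]=[CH2:5].c1coc(C[CH:6]=[O:3])c1>>FC(F)(F)[C@H:8]1[CH:4]=[CH:2][CH2:5][O:3][C@@H:6]1Cc1ccco1`. On the left stands the diene `[CH2:5]=[CH:2]/[CH:4]=[CH:8]/C(F)(F)F`. The trifluoromethyl group sits on C8, at one end of the diene, while C5 at the other end is a plain methylene end. C4 and C2 between them carry only hydrogen. Beside it stands the heterodienophile `[O:3]=[CH:6]Cc1ccco1`. Here C6 is an aldehyde carbon, double-bonded to O3, and one methylene group links C6 to a furan ring.

What must change to reach the right-hand side? Two bonds form: C8-C6 and C5-O3. C6-O3 drops to a single bond, C4-C2 rises to a double bond, and C8-C4 and C2-C5 each drop to a single bond. The product `FC(F)(F)[C@H:8]1[CH:4]=[CH:2][CH2:5][O:3][C@@H:6]1Cc1ccco1` holds a six-membered ring built from C8, C4, C2, C5, O3 and C6, with the trifluoromethyl group on C8 and the furan-bearing methylene group on C6.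

The step drawn here, read from left to right, is a hetero-Diels-Alder reaction of a diene with a heterodienophile. The calculation locates an exo transition state, in which the reacting atoms form a ring of six atoms.

The drawing stops there, and two questions stay open. How high does this saddle point stand? And does one figure survive when the same geometries go to another level? Any height needs its terms stated: unless the sentence names something else, read every energy as electronic energy at ωB97M-V/def2-TZVP on geometries from B3LYP-D3(BJ)/def2-SVP in the gas phase and every barrier as measured from the separated molecules. On those terms, the step faces a 24.0 kcal/mol barrier above the separated molecules, in electronic energy at ωB97M-V/def2-TZVP//B3LYP-D3(BJ)/def2-SVP in the gas phase.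

Now the second question, with the structures held fixed. Keeping the structures of the saddle point and of the minima on both sides as B3LYP-D3(BJ)/def2-SVP gave them, the barrier in electronic energy above the separated molecules in the gas phase is 17.3 kcal/mol at B3LYP-D3(BJ)/def2-SVP, 16.5 kcal/mol at B3LYP-D3(BJ)/6-31G(d), 22.1 kcal/mol at M06-2X/6-311+G(d,p), 25.9 kcal/mol at ωB97X-D/def2-TZVP and 24.0 kcal/mol at ωB97M-V/def2-TZVP.

A careful reader then asks how far each figure moves, one comparison at a time. From B3LYP-D3(BJ)/def2-SVP to B3LYP-D3(BJ)/6-31G(d)//B3LYP-D3(BJ)/def2-SVP the barrier, counted from the separated molecules, moves by 0.8 kcal/mol: the two values count as about the same; both barriers are in electronic energy in the gas phase. And the second comparison? From B3LYP-D3(BJ)/def2-SVP to M06-2X/6-311+G(d,p)//B3LYP-D3(BJ)/def2-SVP the barrier, counted from the separated molecules, rises by 4.8 kcal/mol; both barriers are in electronic energy in the gas phase. And the third? From B3LYP-D3(BJ)/def2-SVP to ωB97X-D/def2-TZVP//B3LYP-D3(BJ)/def2-SVP the barrier, counted from the separated molecules, rises by 8.6 kcal/mol; both barriers are in electronic energy in the gas phase.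

One thing remains to be asked: where does the step lead? The calculation reports a reaction energy that comes to -20.8 kcal/mol between the minima at the two ends of the path, in electronic energy at B3LYP-D3(BJ)/def2-SVP in the gas phase. The step shows a reaction energy that comes to -23.8 kcal/mol between the minima at the two ends of the path, in electronic energy at ωB97M-V/def2-TZVP//B3LYP-D3(BJ)/def2-SVP in the gas phase.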